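The bonds to account for in `COC[C:9]#[C:3][CH2:8][O:5][S:7]C>>COC[C:9](=[C:3]=[CH2:8])[S@:7](C)=[O:5]` are C9-S7, which forms, and C8-O5, which breaks. The step drawn here, read from left to right, is a [2,3]-sigmatropic rearrangement of a propargylic sulfenate to an allenyl sulfoxide. The reactant `COC[C:9]#[C:3][CH2:8][O:5][S:7]C` is an open chain with one triple bond, C9-C3. C9 carries a methoxymethyl group; C3 carries the methylene carbon C8, and C8 carries O5. O5 is bonded to S7, and S7 bears a methyl group. At the saddle point the reacting atoms C9, C3, C8, O5 and S7 form a ring of five atoms. In the product `[CH2:8]=[C:3]=[C:9](COC)[S@:7](C)=[O:5]`, S7 sits on C9 as a sulfoxide sulfur, drawn with one configuration, and O5 is now bonded to S7 alone: O5-S7 rises to a double bond. C3-C8 rises to a double bond and C9-C3 drops to a double bond, which leaves C8 as the methylene end of an allene. Geometries from B3LYP-D3(BJ)/def2-SVP; on them electronic energies in the gas phase, barriers from the reactant at its lowest located minimum. At B3LYP/def2-SVP this step's barrier is 23.9 kcal/mol, at B3LYP-D3(BJ)/def2-SVP 21.8 kcal/mol: a move by -2.1 kcal/mol. The median move among 138 steps of its class computed alike is -2.6 kcal/mol; eight of ten moves range from -3.9 kcal/mol to -0.5 kcal/mol: this step lies inside that span. For a next step computed alike, put the B3LYP-D3(BJ)/def2-SVP barrier at the B3LYP/def2-SVP barrier plus the class's median, allowance 2.1 kcal/mol: eight of ten or more of the counted steps lay inside. 2.1 kcal/mol is this step's miss with nothing added, 0.5 kcal/mol its miss with the median added (23.9 kcal/mol gives 21.3 kcal/mol, against 21.8 kcal/mol at B3LYP-D3(BJ)/def2-SVP); the second is within the allowance. This step is not among the 138 steps counted.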